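The methoxy member is `O=C1CC[N+:3](=[CH2:4])[N-:2]1.CO[C:7]#[CH:1]>>CO[C:7]1=[CH:1][N:2]2C(=O)CC[N:3]2[CH2:4]1`, the trifluoromethyl member `O=C1CC[N+:3](=[CH2:4])[N-:2]1.FC(F)(F)[C:7]#[CH:1]>>O=C1CC[N:3]2[CH2:4][C:7](C(F)(F)F)=[CH:1][N:2]12`.

One class holds both reactions shown: taken from left to right as drawn, either one is a 1,3-dipolar cycloaddition of an azomethine imine to an alkyne.

Both reactions start from one and the same azomethine imine, a five-membered ring in which N2, negatively charged and bonded to the carbonyl carbon, adjoins the positively charged N3, and N3 carries the exocyclic methylene carbon C4 by a double bond. Its partner on the left-hand side is a terminal alkyne, with C1 bearing the hydrogen and C7 the substituent. The right-hand side of each reaction is a single neutral molecule: two five-membered rings fused at the N2-N3 bond. The new ring runs through N2, N3, C4, C7 and C1. Two bonds form, C4-C7 and N2-C1. No bond breaks outright: C4-N3 drops to a single bond, the triple bond C7-C1 becomes a double bond, and the formal charges on N2 and N3 are gone. The one group that is changed is the group on C7: the methoxy member has a methoxy group there, bound through oxygen, and the trifluoromethyl member a trifluoromethyl group, bound through carbon. On either side it stands directly on C7, an atom whose bonds change: an alkyne carbon on the left-hand side, on the right-hand side a ring carbon with the new bond to C4 and the double bond to C1.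

Right-hand side less left-hand side, taken between the separate, relaxed molecules of the two sides: that is either member's reaction energy; the structures of reactants and products were optimised once, at B3LYP-D3(BJ)/def2-SVP, and their harmonic frequencies come from that level too; what is compared throughout is the reaction energy at B3LYP-D3(BJ)/def2-SVP in the gas phase; lower means more negative or less positive, and a lower member is named only where the two differ by more than 1.0 kcal/mol; the conditions behind a free energy are an ideal gas at 1 atm for each molecule, and 298.15 K; a product that is one molecule has less free motion than the two reactants had, and only the free energy counts that loss of entropy. Taken in electronic energy, the reaction energy is -67.8 kcal/mol in the methoxy member's case and -68.7 kcal/mol in the trifluoromethyl member's; with a difference of 0.9 kcal/mol no lower member is named. In free energy, -49.0 kcal/mol is computed as the reaction energy of the methoxy member, -51.1 kcal/mol as that of the trifluoromethyl member, so that the trifluoromethyl member lies 2.1 kcal/mol lower. The difference, the trifluoromethyl member's reaction energy less the methoxy member's, is what a formal exchange would cost or give: the trifluoromethyl member's reaction forwards together with the methoxy member's backwards. Between electronic energy and free energy the shifts in reaction energy are +18.8 kcal/mol for the methoxy member, +17.6 kcal/mol for the trifluoromethyl member; the difference was -0.9 kcal/mol and becomes -2.1 kcal/mol: a change of 1.2 kcal/mol. The count for this class covers 263 pairs built from 257 reactions: a reaction energy shifts by 18.0 kcal/mol in the median, a difference by 0.5 kcal/mol (sizes only); eight in ten differences change by 1.0 kcal/mol at most; for the 197 pairs that can be ranked in electronic energy, the ranking in free energy is the same in 194, reversed in none and too close to call in 3; the pairs counted for the class include this pair. In the case of one more pair from this class, the difference in electronic energy serves as the estimate in free energy, to within 1.0 kcal/mol eight times out of ten; of the 197 ranked pairs the ranking survives in 194; single reaction energies are shifted at least twice as much, 18.0 kcal/mol against 0.5 kcal/mol in the median; what is measured is the change of the kind of energy, not the error of the harmonic treatment. In this pair the difference changes by 1.2 kcal/mol, outside the rule's 1.0 kcal/mol; no ranking can be given in electronic energy; in free energy the trifluoromethyl member is the lower.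

How often such an estimate holds was counted on some computed cases of the class; for further cases it may hold less often.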